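`C[Si](C)(C)[C:6]1=[CH:8][C@H:11]2[O:4][C:3](=O)[C@@H:1]1[C:5](C(F)F)=[CH:7]2`

Student: What happens to the atoms of this bicyclic compound when it gives off carbon dioxide?

Tutor: Start with the bonds. Two have to break, C1-C3 and C11-O4, and no new bond has to form between separate atoms. The step as drawn is `C[Si](C)(C)[C:6]1=[CH:8][C@H:11]2[O:4][C:3](=O)[C@@H:1]1[C:5](C(F)F)=[CH:7]2>>C[Si](C)(C)[c:6]1[cH:8][cH:11][cH:7][c:5](C(F)F)[cH:1]1.O=[C:3]=[O:4]`.

Read the left side with me. The six carbons C1, C6, C8, C11, C7 and C5 make up a ring, with the trimethylsilyl group on C6 and the difluoromethyl group on C5. Drawn double bonds link C6 to C8 and C5 to C7. C8 and C7 each carry a hydrogen, and so do the two bridgeheads, C1 and C11. A bridge of two atoms, C3 and O4, spans the ring from C1 to C11, and C3 also carries a carbonyl oxygen. The two breaking bonds stand at the two ends of that bridge, one at C1 and one at C11.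

On the right, the same six carbons make a benzene ring. Both groups stay on their carbons, and C1 lies between those two carbons. C3 leaves with its two oxygens as carbon dioxide, in which O4-C3 rises to a double bond. Silicon and fluorine have no part in the bonds that break.

As drawn, from left to right, this step is a retro-Diels-Alder loss of carbon dioxide from the bicyclic adduct of a 2-pyrone and an alkyne.

That leaves two things open: where the transition state lies, and how the two breaking bonds share out their change. For the numbers, energies are given in electronic energy at B3LYP-D3(BJ)/def2-SVP in the gas phase, unless something else is named, and a barrier is counted from the minimum at the reactant end of the path. In what comes next, the bond orders are of Wiberg's kind, in the IAO basis and the charges are IAO charges.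

Now follow the path from the reactant end. Where on the way does the transition state lie? The transition state comes at 36% of the stretch of the path in which the bonds change. Take C1-C3 and C11-O4 there: at 36% of the stretch of the path in which the bonds change the electronic energy at B3LYP-D3(BJ)/def2-SVP in the gas phase is 15.2 kcal/mol above the minimum at the reactant end of the path, with C1-C3 at 1.72 Å (bond order 0.67), C11-O4 at 1.95 Å (0.44). The calculation has a 15.2 kcal/mol barrier in electronic energy above the minimum at the reactant end of the path at B3LYP-D3(BJ)/def2-SVP in the gas phase, and beside it stands a 20.1 kcal/mol barrier in electronic energy above the minimum at the reactant end of the path at ωB97M-V/def2-TZVP//B3LYP-D3(BJ)/def2-SVP in the gas phase.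

Do C1-C3 and C11-O4 change together or one after the other? Along the path C11-O4 changes before C1-C3. For the timing of each bond, C11-O4 reaches half of its change at 35% of the stretch of the path in which the bonds change, and C1-C3 reaches half of its change at 52% of that stretch.

Then watch C1-C3 and C11-O4 once more: at 76% of the stretch of the path in which the bonds change the electronic energy at B3LYP-D3(BJ)/def2-SVP in the gas phase is 6.3 kcal/mol below the minimum at the reactant end of the path, with C1-C3 at 2.13 Å (bond order 0.20), C11-O4 at 2.26 Å (0.06). At 76% of that stretch the path is not yet at its end: the energy there lies 43.1 kcal/mol above the minimum at the product end of the path. The whole step has a reaction energy in electronic energy between the minima at the two ends of the path at B3LYP-D3(BJ)/def2-SVP in the gas phase that comes to -49.4 kcal/mol.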